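Student: What happens to the atoms in `CO[C:8](=O)[CH-:3]S(C)(=O)=O.C[C:4](C)=[CH:5][CH:7]=[O:6]>>CO[C:8](=O)[C@@H:3](S(C)(=O)=O)[C:4](C)(C)/[CH:5]=[CH:7]\[O-:6]`, and how high is the barrier on the way?

Tutor: Let us start with the bonds. C3-C4 forms, and it is the one new bond in the drawing; no bond is drawn as breaking altogether. Three neighbouring bonds change as drawn: C4-C5 drops to a single bond, C5-C7 rises to a double bond, and C7-O6 drops to a single bond. C8-C3 is drawn single on both sides of the arrow.

Now read the two partners. In `CO[C:8](=O)[CH-:3]S(C)(=O)=O` the negative charge stands on C3, and C3 carries one hydrogen, the ester carbon C8 and the sulfur of a methylsulfonyl group. In `C[C:4](C)=[CH:5][CH:7]=[O:6]` the carbon C4 carries two methyl groups and is doubly bonded to C5, and C5 is joined to C7, the carbon of the aldehyde group with its oxygen O6. C5 and C7 each keep their hydrogen throughout the drawing. Now count the neighbours of C4: in the reactant it has three, the two methyl carbons and C5, and in `CO[C:8](=O)[C@H:3]([C:4](C)(C)/[CH:5]=[CH:7]\[O-:6])S(C)(=O)=O` it has a fourth, C3. The formal negative charge of the product stands on O6.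

As drawn, from left to right, this step is a conjugate addition to an unsaturated carbonyl compound. The path runs in one stage.

Now we walk along the path. The level is B3LYP-D3(BJ)/ma-def2-SVP (with p functions on hydrogen) in a conductor-like polarizable continuum model of dimethyl sulfoxide and the energies are given in electronic energy, unless something else is named; a barrier is counted from the complex of the two partners; the geometries were optimised in that medium too. Also, by bond order is meant the Wiberg bond order in the IAO basis.

Look at C3-C4 in the calculation. At 1% of the stretch of the path in which the bonds change the electronic energy at B3LYP-D3(BJ)/ma-def2-SVP (with p functions on hydrogen) in a conductor-like polarizable continuum model of dimethyl sulfoxide is 4.2 kcal/mol above the complex of the two partners, with C3-C4 at 2.79 Å (bond order 0.05).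

How high is the climb? The calculation puts it at a barrier of 11.3 kcal/mol in electronic energy above the complex of the two partners at B3LYP-D3(BJ)/ma-def2-SVP (with p functions on hydrogen) in a conductor-like polarizable continuum model of dimethyl sulfoxide. Beside it stands a barrier of 14.2 kcal/mol in electronic energy above the complex of the two partners at ωB97M-V/def2-TZVP//B3LYP-D3(BJ)/ma-def2-SVP (with p functions on hydrogen) in a conductor-like polarizable continuum model of dimethyl sulfoxide.

How far has the bond change come at the transition state? Judged by how far the bond change has come at the transition state, 53% (under 40% early, over 60% late), the transition state is central; the per cent of the stretch says where it lies on the way, which is another measure.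

At what point of the stretch does C3-C4 reach the midpoint of its change? C3-C4 reaches half of its change at 64% of the stretch of the path in which the bonds change.

Where does the transition state lie? The transition state lies at 66% of that stretch.

Look there at C3 and C4 once again. At 66% of the stretch of the path in which the bonds change the electronic energy at B3LYP-D3(BJ)/ma-def2-SVP (with p functions on hydrogen) in a conductor-like polarizable continuum model of dimethyl sulfoxide is 11.3 kcal/mol above the complex of the two partners, with C3-C4 at 2.08 Å (bond order 0.49). At 66% of that stretch the path is not yet at its end: the energy there lies 8.3 kcal/mol above the minimum at the product end of the path. The step as a whole has a 3.0 kcal/mol reaction energy in electronic energy between the minima at the two ends of the path at B3LYP-D3(BJ)/ma-def2-SVP (with p functions on hydrogen) in a conductor-like polarizable continuum model of dimethyl sulfoxide.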